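`[CH:5]#[N+:1][CH2-:6].C/[CH:8]=[CH:7]/C=O`

Two bonds have to be made here, C5-C8 and C6-C7, and you can read both off the reaction as drawn: `[CH:5]#[N+:1][CH2-:6].C/[CH:8]=[CH:7]/C=O>>C[C@@H:8]1[CH:5]=[N:1][CH2:6][C@H:7]1C=O`. What are the molecules on the left? One is `[CH:5]#[N+:1][CH2-:6]`, a row of three heavy atoms with C5 at one end, N1 in the middle and C6 at the other end. The other is `C/[CH:8]=[CH:7]/C=O`, a chain that holds the double bond C8-C7 and ends in an aldehyde group. And on the right? There stands `C[C@@H:8]1[CH:5]=[N:1][CH2:6][C@H:7]1C=O`, one molecule from the two. As drawn, from left to right, this step is a 1,3-dipolar cycloaddition of a nitrile ylide to an alkene.

Now let us walk through the step together. Look at the ylide, and put your finger on each atom in turn. C5 carries one hydrogen and is joined to N1 by a triple bond. C6 is a methylene end with two hydrogens, and it carries the formal negative charge. N1 carries the formal positive charge, and its only neighbours are C5 and C6.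

Which atom of the alkene meets which end of the ylide? C5 meets C8, and C6 meets C7. So C5-C8 forms, and C6-C7 forms. What has to break? As drawn, no bond is lost outright. C8-C7 drops to a single bond, and the triple bond of the ylide stands in the product as a double bond.

What do the reacting atoms bear? C8 bears a methyl group and one hydrogen. C7 bears the aldehyde group and one hydrogen, which places the carbon-oxygen double bond one atom away from C7. Both groups stay where they are, and you find them again on neighbouring atoms in the product. The product is a five-membered ring. Go round it and you meet C8, C5, N1, C6 and C7, and then you are back at C8. Its drawing fixes the configuration at C8 and at C7.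

In the transition state of this step, the aldehyde's carbonyl group lies s-trans to the reacting double bond C8-C7. The calculation follows a path from the saddle point down to both ends. How far have the two new bonds come at that saddle point, and where does this step stand among its like?

Energies are electronic, at B3LYP-D3(BJ)/def2-SVP in the gas phase, counted from the complex of the two partners; how far a bond has come means the share made of its change in Wiberg bond order between the path's two ends. 6.7 kcal/mol up to the saddle point, -58.3 kcal/mol from end to end of the path. At the saddle point C5-C8 measures 2.29 Å (bond order 0.29) and C6-C7 measures 2.65 Å (bond order 0.16). There the two forming bonds have come 23% of their way on the mean; in its class, 166 steps computed alike, the median is 23% and eight of ten lie between 17% and 27%: this step lies inside that span. Up to a reaction energy of -61.9 kcal/mol, their median, these steps make up the more downhill half, with saddle points at a median of 22%; the other half at 24%: in this class the bonds have come less far at the saddle points of the more downhill steps; this step is of the less downhill half. Its class beside two others computed alike, in the order of their median reaction energies; each gives that median and the median of how far the bonds have come at the saddle points: this step's own class, 166 steps: -61.9 kcal/mol, 23%; 195 steps of the kind a rearrangement of an isocyanide to a nitrile: -19.3 kcal/mol, 61%; 409 steps of the kind a retro-hetero-Diels-Alder loss of carbon dioxide from a 3,6-dihydro-2-pyranone to a diene: -0.4 kcal/mol, 53%. For steps of this kind the more reliable ωB97M-V/def2-TZVP puts the reaction energy about 8 kcal/mol lower than B3LYP-D3(BJ)/def2-SVP does, which would make it about -66 kcal/mol for this step. At ωB97M-V/def2-TZVP the median reaction energy for this step's class would be about -70 kcal/mol in place of -61.9 kcal/mol.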